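`C[C:5]1(C)[CH:8]=[CH:2][CH:1]=[CH:4][S:6]1>>C[C:5](C)=[CH:8]/[CH:2]=[CH:1]\[CH:4]=[S:6]`

`C[C:5]1(C)[S:6][CH:4]=[CH:1][CH:2]=[C:8]1c1ncco1>>C[C:5](C)=[C:8](c1ncco1)/[CH:2]=[CH:1]\[CH:4]=[S:6]`

Taken from left to right as drawn, the one reaction is a six-electron ring opening of a 2H-thiopyran, in which the bond from sulfur to the saturated ring carbon breaks, to an open-chain thiocarbonyl compound with a cis middle double bond and so is the other.

The single change between the two structures stands on C8: the hydrogen member carries a hydrogen atom there, the oxazol-2-yl member an oxazol-2-yl group. On the left-hand side of each reaction stands a six-membered ring of S6, C5, C8, C2, C1 and C4, with C5 as the saturated ring carbon bearing two methyl groups. On the right-hand side of each stands an open chain with the two methyl groups on C5 at one end and the thiocarbonyl sulfur S6 at the other. The same bonds change in both members. The S6-C5 bond is lost. C5-C8, C2-C1 and S6-C4 each rise to a double bond, and C8-C2 and C1-C4 each drop to a single bond. In the oxazol-2-yl member the group stands on C8 on both sides, an atom of the two changing bonds C5-C8 and C8-C2. C8 is also the direct neighbour of C5, one end of the broken bond. S6, the other end, lies two bonds from C8 on the left-hand side and four bonds from it on the right-hand side.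

The structures of reactants and products were optimised once, in the gas phase, and both media use them; the reaction energies compared are electronic ones, from the single level B3LYP-D3(BJ)/def2-SVP; for both members the reaction energy is taken between the reactant and the product, each at its lowest located minimum, right-hand side less left-hand side; a difference of 1.0 kcal/mol or less is too close to call; above that, the lower reaction energy is the more negative or less positive one.

For the reaction energy in the gas phase the calculation returns 10.9 kcal/mol for the hydrogen member and 18.3 kcal/mol for the oxazol-2-yl member; the difference comes to 7.4 kcal/mol, and the lower value belongs to the hydrogen member.

The hydrogen member's reaction energy in a conductor-like polarizable continuum model of acetonitrile amounts to 8.2 kcal/mol, the oxazol-2-yl member's to 16.7 kcal/mol; the difference comes to 8.5 kcal/mol, and the lower value belongs to the hydrogen member.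

Run the oxazol-2-yl member's reaction forwards and the hydrogen member's backwards, on paper: the energy of that exchange is the oxazol-2-yl member's reaction energy less the hydrogen member's.

The step from the gas phase to the conductor-like model of acetonitrile changes the reaction energy of the hydrogen member by -2.7 kcal/mol and that of the oxazol-2-yl member by -1.6 kcal/mol; that takes the difference from +7.4 kcal/mol to +8.5 kcal/mol: a change of 1.1 kcal/mol.

For this class the count runs over 222 pairs, which draw on 205 reactions: by size, reaction energies shift by 1.5 kcal/mol in the median and differences change by 0.6 kcal/mol; eight in ten differences change by no more than 1.3 kcal/mol; for the 181 pairs that can be ranked in the gas phase, the ranking in the conductor-like model of acetonitrile is the same in 173, reversed in none and too close to call in 8; this pair is part of that count.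

If the pair is a new one of this class, take the difference in the conductor-like model of acetonitrile to be its value in the gas phase: within 1.3 kcal/mol of that value eight times out of ten; of the 181 ranked pairs the ranking survives in 173; one reaction energy alone shifts by 1.5 kcal/mol in the median, at least double the 0.6 kcal/mol of a difference; the counts compare one setting with the other and give no verdict on the continuum model.

This pair's own difference changes by 1.1 kcal/mol between the two settings, within the rule's 1.3 kcal/mol; the ranking is the same both times: the hydrogen member lies lower in the gas phase and in the conductor-like model of acetonitrile.

How often such an estimate holds was counted on some computed cases of the class; for further cases it may hold less often.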